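The cyclobutyl member: `C1CC(/[N:2]=[CH:6]/[C:4]2=[C:3]([CH3:5])CCC2)C1>>C1CC([NH:2]/[CH:6]=[C:4]2/CCC[C:3]2=[CH2:5])C1`

The phenyl member: `c1ccc(/[N:2]=[CH:6]/[C:4]2=[C:3]([CH3:5])CCC2)cc1>>c1ccc([NH:2]/[CH:6]=[C:4]2/CCC[C:3]2=[CH2:5])cc1`

One class holds both reactions shown: taken from left to right as drawn, either one is a [1,5] sigmatropic shift of hydrogen from a methyl group, cis to the imine carbon and facing the lone pair of nitrogen, to the nitrogen of a 1-azadiene, giving a dienamine.

The single change between the two structures is the group on N2: a cyclobutyl ring in the cyclobutyl member, a phenyl ring in the phenyl member. On the left-hand side of each reaction, N2 is the imine nitrogen, double-bonded to C6. C6 is joined to C4 of a five-membered carbon ring. C4 is double-bonded to its ring neighbour C3, and C3 bears the methyl carbon C5, which holds H5. On the right-hand side of each reaction, N2 carries the group, the former H5 and C6, and C5 is a methylene end on C3.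

The bond changes are the same in both members. H5-N2 forms and H5-C5 breaks. C5-C3 rises to a double bond, and C4-C6 rises to a double bond. C3-C4 drops to a single bond, and C6-N2 drops to a single bond.

The varied group stands directly on N2, on the left-hand side and on the right-hand side alike, and N2 is an atom whose bonds change. Along the chain C5, C3, C4, C6, N2, the group sits at the nitrogen end, with C5 at the other end.

Lower means further towards the negative; at 1.0 kcal/mol or less apart, two reaction energies are too close to call; the reaction energies compared are electronic ones, from the single level B3LYP-D3(BJ)/def2-SVP; both reaction energies are defined alike: the difference between the reactant and the product, each at its lowest located minimum, with the left-hand side subtracted; in the solvent model no structure is relaxed again: reactants and products stand as optimised in the gas phase.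

In the gas phase, 6.7 kcal/mol is computed as the reaction energy of the cyclobutyl member, 4.8 kcal/mol as that of the phenyl member: the phenyl member is lower in reaction energy by 1.9 kcal/mol.

The cyclobutyl member's reaction energy in a conductor-like polarizable continuum model of acetonitrile amounts to 6.4 kcal/mol, the phenyl member's to 4.9 kcal/mol, so that the phenyl member lies 1.5 kcal/mol lower.

The phenyl member's reaction energy less the cyclobutyl member's equals the energy of an exchange on paper, in which the phenyl member's reaction runs forwards and the cyclobutyl member's backwards.

As the medium changes, the cyclobutyl member's reaction energy shifts by -0.3 kcal/mol, the phenyl member's by +0.1 kcal/mol; that takes the difference from -1.9 kcal/mol to -1.5 kcal/mol: a change of 0.4 kcal/mol.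

For this class the count runs over 146 pairs, which draw on 120 reactions: a pair's difference changes by a median of 0.9 kcal/mol, against 0.7 kcal/mol for a reaction energy alone, both as sizes; in eight pairs out of ten the change is 1.9 kcal/mol or less; a lower member can be named in the gas phase in 95 pairs: in the conductor-like model of acetonitrile the same member is lower in 87, the other in none, and the call is too close in 8; the pairs counted for the class include this pair.

If a pair is a new one of this class, the difference in the gas phase is kept as the estimate in the conductor-like model of acetonitrile, with 1.9 kcal/mol either way covering eight cases out of ten; of the 95 ranked pairs the ranking survives in 87; single reaction energies are shifted no more than differences in this class: 0.7 kcal/mol against 0.9 kcal/mol in the median; what is measured is the change of medium, not the error of the continuum model.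

This pair: a change of 0.4 kcal/mol in the difference, within the 1.9 kcal/mol that covers eight pairs in ten; the ranking is the same both times: the phenyl member lies lower in the gas phase and in the conductor-like model of acetonitrile.

How often such an estimate holds was counted on some computed cases of the class; for further cases it may hold less often.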